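Which bonds have to be made and broken in `CC(C)(C)O[C:3](/[CH:5]=[N:7]/C)=[N+:6]=[N-:8]>>CC(C)(C)O[c:3]1[cH:5][n:7](C)[n:8][n:6]1`, and what stands on each side of the step?

As drawn, from left to right, this step is a ring closure of an alpha-diazoimine to a 1,2,3-triazole.

N7-N8 is the one bond that has to be made, and no bond between two atoms has to be broken outright. On the left stands an open-chain molecule that carries a diazo group and an imine on neighbouring carbons. C3 is the diazo carbon, N6 the inner diazo nitrogen with a formal plus charge, and N8 the outer diazo nitrogen with a formal minus charge. C5 is the imine carbon, double-bonded to the imine nitrogen N7. The atoms N7, C5, C3, N6 and N8 make up an open chain with N7 and N8 at its ends, and the new bond joins those two ends. On the right stands a neutral triazole, a five-membered ring with three nitrogen atoms in a row. Written with alternating single and double bonds, the ring has N7-C5 as a single bond: N7-C5 drops to a single bond. C5-C3 rises to a double bond, and C3-N6 drops to a single bond. Both formal charges of the diazo group are gone on the product side. The methyl group sits on N7, the tert-butoxy group sits on C3 through its oxygen, and C5 bears a hydrogen. N6 and N8 carry no substituent.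

The geometries, the harmonic frequencies and the energies all come from one level, B3LYP-D3(BJ)/def2-SVP in the gas phase; each reaction energy is the difference between the reactant and the product, each at its lowest located minimum: what the product side has, less what the reactant side has; in this class one molecule becomes another. A correction of +2.4 kcal/mol leads from this step's reaction energy of -30.2 kcal/mol in electronic energy to -27.8 kcal/mol with zero-point energy. The correction is a change in zero-point energy, the energy that every vibration keeps even at absolute zero: no molecule is gained or lost here, so the correction reflects stiffer or softer vibrations, not more or fewer of them. Over 14,077 computed steps of every class in which one molecule becomes another (up to 26 non-hydrogen atoms), the correction has a median of 0.0 kcal/mol, and four in five lie between -0.9 kcal/mol and +1.8 kcal/mol; a step of an unknown class can go by its electronic reaction energy alone, give or take 1.8 kcal/mol. Within the class, over 92 counted steps, the correction has its median at +2.1 kcal/mol; +1.8 kcal/mol to +2.5 kcal/mol holds four of five; the step told here stands inside that range. With the class known, add 2.1 kcal/mol to a further step's electronic reaction energy to get the one with zero-point energy, with a margin of 0.4 kcal/mol, as far as that range reaches from the median; such a margin covers the correction alone and says nothing of how accurate either reaction energy is. Here the rule by the count of molecules leaves -30.2 kcal/mol as it stands, and the calculation gives -27.8 kcal/mol: a gap of 2.4 kcal/mol, outside that rule's margin of 1.8 kcal/mol. The class's rule on this step: -30.2 kcal/mol plus 2.1 kcal/mol gives -28.1 kcal/mol, 0.3 kcal/mol from the computed -27.8 kcal/mol, inside the class's margin of 0.4 kcal/mol; the nearer estimate is the class's.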